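`O=[S:8]1(=O)[CH2:6][CH:2]=[CH:10][CH:7]=[C:9](c2cccc(Cl)c2)[CH2:5]1`

The ring of the reactant has seven members. Sulfur S8 carries two oxygens and stands between two methylene carbons, C5 and C6. Next to C5 stands C9, which bears the chlorophenyl group. Next to C6 stands C2, which bears only a hydrogen. The ring holds two double bonds, C2-C10 and C7-C9, joined through C10-C7. The reaction as drawn is `O=[S:8]1(=O)[CH2:6][CH:2]=[CH:10][CH:7]=[C:9](c2cccc(Cl)c2)[CH2:5]1>>O=[S:8]=O.Clc1cccc([C:9](/[CH:7]=[CH:10]\[CH:2]=[CH2:6])=[CH2:5])c1`.

As drawn, from left to right, this step is a cheletropic loss of sulfur dioxide from a 2,7-dihydrothiepine 1,1-dioxide to a hexa-1,3,5-triene whose middle double bond is cis along the chain.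

Two bonds break, C6-S8 and C5-S8. In the drawing, C6-C2, C10-C7 and C9-C5 each rise to a double bond, while C2-C10 and C7-C9 each drop to a single bond.

From these structures the forecaster reasoned that sulfur dioxide would leave in one concerted motion through a single transition state with no intermediate. The forecaster argued that the electrons released at C5 and C6 would fold into the diene. The forecaster mistakenly reasoned that density developing at C5 would spread into both the diene and the aryl ring; it can spread along the diene, but not into the cross-conjugated aryl ring on C9. On that mistaken premise, C5-S8 was expected to lengthen ahead of C6-S8. The forecaster judged that the transition state should be central because two bonds would have to break partly before conjugation paid off. The forecaster thought that the conjugation gained in the triene and with the aryl ring would lower the barrier, but was probably mistaken to count a gain with the aryl ring, which is already conjugated with the diene in the reactant.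

Barriers are counted from the minimum at the reactant end of the path; unless something else is named they are given in electronic energy, in the gas phase, at B3LYP-D3(BJ)/def2-SVP. Bond orders are Wiberg bond orders in the IAO basis.

The atoms to watch are S8, C5 and C6. 1% into the stretch of the path in which the bonds change, the electronic energy at B3LYP-D3(BJ)/def2-SVP in the gas phase stands at 4.0 kcal/mol above the minimum at the reactant end of the path; C6-S8 is 1.94 Å long (bond order 0.66), C5-S8 is 1.85 Å long (0.72).

Where along this stretch does the transition state lie? The transition state lies at 52% of the stretch of the path in which the bonds change.

Do C6-S8 and C5-S8 change together or one after the other? C6-S8 is half changed at 35% of that stretch, and C5-S8 is half changed at 50% of that stretch. At the transition state, C6-S8 is further along than C5-S8. On the sequence, the blind forecast that C5-S8 would change before C6-S8 along the path has the numbers leaning against it: they put C6-S8 ahead, though not by enough on every measure for a firm call. The forecast that the path would run in one stage holds: along the path the bonds change in one stage. The blind forecast that the transition state would be central does not hold: the two breaking bonds have made 65% of their change in bond order at the transition state, on average: by that measure (under 40% early, over 60% late) it is late; where it lies on the way, in per cent of the stretch, is another measure.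

Returning to S8 and its two carbons, 52% into the stretch of the path in which the bonds change, the electronic energy at B3LYP-D3(BJ)/def2-SVP in the gas phase stands at 21.2 kcal/mol above the minimum at the reactant end of the path; C6-S8 is 2.56 Å long (bond order 0.18), C5-S8 is 2.21 Å long (0.37).

The point at 52% of that stretch is not the path's end: its energy stands 10.7 kcal/mol above the minimum at the product end of the path. The calculation gives a 10.5 kcal/mol reaction energy in electronic energy between the minima at the two ends of the path at B3LYP-D3(BJ)/def2-SVP in the gas phase.

How high is the barrier? The computed profile has a barrier in electronic energy above the minimum at the reactant end of the path at ωB97M-V/def2-TZVP//B3LYP-D3(BJ)/def2-SVP in the gas phase that comes to 38.1 kcal/mol. The same profile has a barrier in electronic energy above the minimum at the reactant end of the path at B3LYP-D3(BJ)/def2-SVP in the gas phase that comes to 21.2 kcal/mol. The blind forecast of 26.0 kcal/mol for the barrier in electronic energy above the minimum at the reactant end of the path at B3LYP-D3(BJ)/def2-SVP in the gas phase lies 4.8 kcal/mol over the calculated value. On the same geometries the more reliable ωB97M-V/def2-TZVP gives this step a reaction energy of +21.2 kcal/mol.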